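Groups at the reacting atoms, as drawn in `COC(=O)[C@]1(OC(C)=O)C[C@@H:2]2[N:3]=[N:4][C@@:5]1(C)[N:7]=[N:1]2>>COC(=O)[C@]1(OC(C)=O)C[CH:2]=[N:3][N:4]=[C:5]1C.[N:1]#[N:7]`: C5 carries a methyl group, C2 a single hydrogen. Next to C5 stands the ring carbon with the methyl ester and the acetoxy group; next to C2 stands a methylene. As drawn, from left to right, this step is a retro-Diels-Alder loss of dinitrogen from the bicyclic adduct of an azine and an alkene.

Left side first, and it's one molecule: a bicycle with eight ring atoms, two bridgehead carbons linked by three bridges of two atoms each. C2 and C5 are those bridgeheads. N3 and N4 make one bridge and N1 and N7 another, each pair joined by a double bond. The methylene and its substituted neighbour make the third bridge.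

Right side: two molecules. One is dinitrogen, built from N1 and N7. The other is a single six-membered ring of four carbons and two adjacent nitrogens.

Bonds now. Gone on the product side are C5-N7 and N1-C2, the two links that tied the nitrogen pair to the bridgeheads. No atom pair on the right is newly bonded; what is new there is bond multiplicity. C2-N3 rises to a double bond, and C5-N4 likewise. N3-N4 drops to a single bond, joining those two double bonds. N7-N1 rises to a triple bond.

Worth noting for later: C2 and C5 are stereocentres on the left, and on the right each is the carbon of a carbon-nitrogen double bond. The methylene and the carbon bearing the ester and acetoxy groups form the saturated part of the product ring.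

All energies are electronic energies in the gas phase; one set of geometries, optimised at B3LYP-D3(BJ)/def2-SVP, serves both levels; a reaction energy is the difference between the separate, relaxed molecules of the two sides. This step's reaction energy reads -39.0 kcal/mol at B3LYP/def2-SVP and -33.3 kcal/mol at B3LYP-D3(BJ)/def2-SVP: a shift of +5.7 kcal/mol. For this class (538 counted steps), the median shift is +5.4 kcal/mol, with eight of ten between +4.8 kcal/mol and +5.9 kcal/mol; this step is among those counted and lies inside that span. As to a further step of the class, add 5.4 kcal/mol to its reaction energy at B3LYP/def2-SVP to estimate the one at B3LYP-D3(BJ)/def2-SVP, with a margin of 0.6 kcal/mol, as far as that span reaches from the median; such a margin covers the move from one level to the other and says nothing of the error left at the second. For this step the rule yields -39.0 kcal/mol plus 5.4 kcal/mol, that is -33.6 kcal/mol, against -33.3 kcal/mol at B3LYP-D3(BJ)/def2-SVP; the two values lie 0.3 kcal/mol apart, inside the margin.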